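`COC(=O)[N-:6]/[N+:2](C)=[N:8]/C.C[C:7]#[C:1]C`

Five reacting atoms form the ring in which the bonds change, N6, N2 and N8 from the first molecule and C7 and C1 from the second, as drawn in `COC(=O)[N-:6]/[N+:2](C)=[N:8]/C.C[C:7]#[C:1]C>>COC(=O)[N:6]1[N:2](C)[N:8](C)[C:7](C)=[C:1]1C`. N6 carries the negative charge and the methoxycarbonyl group, N2 carries the positive charge and a methyl group, and N8 carries a methyl group and a double bond to N2. C7 and C1 are the two carbons of the triple bond, each bearing a methyl group. Reading the drawing from left to right, N8-C7 forms and N6-C1 forms. N8-N2 drops to a single bond, and C7-C1 drops to a double bond. The step drawn here, read from left to right, is a 1,3-dipolar cycloaddition of an azimine to an alkyne.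

The drawing supplies the bonds; it supplies no height. How high is the saddle point between these molecules? And when someone quotes "the barrier", which one is meant: what kind of energy, what level, what medium? Each of these has to be pinned down before a number can mean anything.

Energies are given in electronic energy at ωB97M-V/def2-TZVP//B3LYP-D3(BJ)/def2-SVP in the gas phase, unless something else is named, and a barrier is counted from the separated molecules. On that convention the step faces a 16.7 kcal/mol barrier in electronic energy above the separated molecules at ωB97M-V/def2-TZVP//B3LYP-D3(BJ)/def2-SVP in the gas phase.

Is that bare number the whole account? Vibrations come next, and the calculation brings an 18.2 kcal/mol barrier in electronic energy with zero-point energy above the separated molecules at ωB97M-V/def2-TZVP//B3LYP-D3(BJ)/def2-SVP in the gas phase. Turning to enthalpy, the step has a 17.3 kcal/mol barrier in enthalpy above the separated molecules at ωB97M-V/def2-TZVP//B3LYP-D3(BJ)/def2-SVP in the gas phase. Turning to free energy, the figure is a 31.4 kcal/mol barrier in free energy (harmonic, 1 atm) above the separated molecules at ωB97M-V/def2-TZVP//B3LYP-D3(BJ)/def2-SVP in the gas phase. A sceptic then asks how the low modes were handled, and the answer is a 31.1 kcal/mol barrier in free energy (low modes after Grimme, 1 atm) above the separated molecules at ωB97M-V/def2-TZVP//B3LYP-D3(BJ)/def2-SVP in the gas phase.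

What reference stands behind a free energy? The standard state of a dissolved species is the fixed reference concentration to which its free energy refers. On that reference the step carries a 29.5 kcal/mol barrier in free energy (harmonic, 1 M) above the separated molecules at ωB97M-V/def2-TZVP//B3LYP-D3(BJ)/def2-SVP in the gas phase. With the low modes after Grimme it carries a 29.2 kcal/mol barrier in free energy (low modes after Grimme, 1 M) above the separated molecules at ωB97M-V/def2-TZVP//B3LYP-D3(BJ)/def2-SVP in the gas phase.

Does the height depend on the method, with the structures held still? Keeping the structures of the saddle point and of the minima on both sides as B3LYP-D3(BJ)/def2-SVP gave them, the barrier in electronic energy above the separated molecules in the gas phase is 9.7 kcal/mol at B3LYP-D3(BJ)/def2-SVP, 12.9 kcal/mol at M06-2X/6-31G(d), 17.7 kcal/mol at M06-2X/def2-TZVP, 9.3 kcal/mol at PBE0-D3(BJ)/def2-SVP and 16.7 kcal/mol at ωB97M-V/def2-TZVP. How far does each method stand from the one that produced the geometries? Set against B3LYP-D3(BJ)/def2-SVP, M06-2X/6-31G(d)//B3LYP-D3(BJ)/def2-SVP raises the barrier, counted from the separated molecules, by 3.2 kcal/mol, both in electronic energy in the gas phase. Next, set against B3LYP-D3(BJ)/def2-SVP, M06-2X/def2-TZVP//B3LYP-D3(BJ)/def2-SVP raises the barrier, counted from the separated molecules, by 8.0 kcal/mol, both in electronic energy in the gas phase. Then, set against B3LYP-D3(BJ)/def2-SVP, PBE0-D3(BJ)/def2-SVP//B3LYP-D3(BJ)/def2-SVP moves the barrier, counted from the separated molecules, by 0.4 kcal/mol, which counts as about the same, both in electronic energy in the gas phase.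

What happens once a continuum surrounds the molecules? Four treatments answer that. Going from the gas phase to a conductor-like polarizable continuum model of acetonitrile at B3LYP-D3(BJ)/def2-SVP, in electronic energy, raises the barrier, counted from the separated molecules, by 5.1 kcal/mol. The second treatment is this: going from the gas phase to the SMD (solvation model based on density) continuum model of acetonitrile at B3LYP-D3(BJ)/def2-SVP, in electronic energy, raises the barrier, counted from the separated molecules, by 5.1 kcal/mol. The third is this: going from the gas phase to a conductor-like polarizable continuum model of toluene at B3LYP-D3(BJ)/def2-SVP, in electronic energy, raises the barrier, counted from the separated molecules, by 2.9 kcal/mol. The fourth is this: going from the gas phase to the SMD (solvation model based on density) continuum model of toluene at B3LYP-D3(BJ)/def2-SVP, in electronic energy, raises the barrier, counted from the separated molecules, by 2.5 kcal/mol.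

One question remains: where does the step lead? The path has a reaction energy in electronic energy between the minima at the two ends of the path at B3LYP-D3(BJ)/def2-SVP in the gas phase that comes to -48.1 kcal/mol. The step has a reaction energy in electronic energy between the minima at the two ends of the path at ωB97M-V/def2-TZVP//B3LYP-D3(BJ)/def2-SVP in the gas phase that comes to -49.1 kcal/mol.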